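`C[N+:9](C)([CH2-:7])[CH2:3][CH2:8]C1CC1`

N9 is a positive nitrogen with two methyl groups, and next to it sits C7, a methylene carbon with a formal negative charge. The remaining arm on N9 is the chain through C3 to C8. C8 carries a cyclopropyl ring and the hydrogen H8. The whole change is drawn as `C[N+:9](C)([CH2-:7])[CH2:3][CH2:8]C1CC1>>C[N:9](C)[CH3:7].C1CC1[CH:8]=[CH2:3]`. In it H8-C7 forms, and H8-C8 and C3-N9 break. As drawn, from left to right, this step is an alpha',beta elimination of a free ammonium ylide over five centres, the ylide carbon taking the beta hydrogen, giving an alkene and a tertiary amine.

The forecaster reasoned that C7 would pluck H8 from C8 as an internal base. It expected a strong base and a workable cyclic geometry to keep the climb below that of an elimination with an outside base. The forecaster reasoned that the ylide should lie high in energy because its separated charges would be poorly stabilized. It expected neutral products and a new carbon-carbon double bond to release energy.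

To put figures on this, unless something else is named, an energy here is an electronic energy at ωB97M-V/def2-TZVP on geometries from B3LYP-D3(BJ)/def2-SVP in the gas phase, and a barrier is counted from the reactant at its lowest located minimum. For this step the climb comes to a barrier of 16.8 kcal/mol in electronic energy above the reactant at its lowest located minimum at ωB97M-V/def2-TZVP//B3LYP-D3(BJ)/def2-SVP in the gas phase. Concerning the climb, the blind forecast of 17.0 kcal/mol for the barrier in electronic energy above the reactant at its lowest located minimum at ωB97M-V/def2-TZVP//B3LYP-D3(BJ)/def2-SVP in the gas phase was 0.2 kcal/mol too high, which counts as a hit.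

The same saddle point can be quoted in other kinds of energy. Next in line stands a barrier of 14.8 kcal/mol in electronic energy with zero-point energy above the reactant at its lowest located minimum at ωB97M-V/def2-TZVP//B3LYP-D3(BJ)/def2-SVP in the gas phase. The enthalpy version is a barrier of 14.8 kcal/mol in enthalpy above the reactant at its lowest located minimum at ωB97M-V/def2-TZVP//B3LYP-D3(BJ)/def2-SVP in the gas phase. Free energy comes in as a barrier of 14.7 kcal/mol in free energy (harmonic, 1 atm) above the reactant at its lowest located minimum at ωB97M-V/def2-TZVP//B3LYP-D3(BJ)/def2-SVP in the gas phase. Changing the treatment of the low modes brings a barrier of 14.8 kcal/mol in free energy (low modes after Grimme, 1 atm) above the reactant at its lowest located minimum at ωB97M-V/def2-TZVP//B3LYP-D3(BJ)/def2-SVP in the gas phase. The standard state of a free energy for dissolved species is the agreed reference concentration at which each species is counted. The harmonic treatment at that standard state has a barrier of 14.7 kcal/mol in free energy (harmonic, 1 M) above the reactant at its lowest located minimum at ωB97M-V/def2-TZVP//B3LYP-D3(BJ)/def2-SVP in the gas phase. The low-mode treatment there has a barrier of 14.8 kcal/mol in free energy (low modes after Grimme, 1 M) above the reactant at its lowest located minimum at ωB97M-V/def2-TZVP//B3LYP-D3(BJ)/def2-SVP in the gas phase.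

Now keep the geometries and change the functional. Keeping the structures of the saddle point and of the minima on both sides as B3LYP-D3(BJ)/def2-SVP gave them, the barrier in electronic energy above the reactant at its lowest located minimum in the gas phase is 7.4 kcal/mol at B3LYP-D3(BJ)/def2-SVP, 9.5 kcal/mol at PBE0-D3(BJ)/def2-SVP, 13.4 kcal/mol at ωB97X-D/def2-SVP, 14.6 kcal/mol at ωB97X-D/def2-TZVP and 16.8 kcal/mol at ωB97M-V/def2-TZVP. Taken one at a time against the starting functional, in electronic energy in the gas phase, the change from B3LYP-D3(BJ)/def2-SVP to PBE0-D3(BJ)/def2-SVP//B3LYP-D3(BJ)/def2-SVP raises the barrier, counted from the reactant at its lowest located minimum, by 2.1 kcal/mol. Likewise, in electronic energy in the gas phase, the change from B3LYP-D3(BJ)/def2-SVP to ωB97X-D/def2-SVP//B3LYP-D3(BJ)/def2-SVP raises the barrier, counted from the reactant at its lowest located minimum, by 6.0 kcal/mol. And in electronic energy in the gas phase, the change from B3LYP-D3(BJ)/def2-SVP to ωB97X-D/def2-TZVP//B3LYP-D3(BJ)/def2-SVP raises the barrier, counted from the reactant at its lowest located minimum, by 7.2 kcal/mol.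

Last come the continuum solvent models. Going from the gas phase to a conductor-like polarizable continuum model of toluene at B3LYP-D3(BJ)/def2-SVP, in electronic energy, raises the barrier, counted from the reactant at its lowest located minimum, by 3.2 kcal/mol. In the same way, going from the gas phase to the SMD (solvation model based on density) continuum model of toluene at B3LYP-D3(BJ)/def2-SVP, in electronic energy, raises the barrier, counted from the reactant at its lowest located minimum, by 3.3 kcal/mol. Turning to the other solvent, going from the gas phase to a conductor-like polarizable continuum model of acetonitrile at B3LYP-D3(BJ)/def2-SVP, in electronic energy, raises the barrier, counted from the reactant at its lowest located minimum, by 6.0 kcal/mol. Its second model completes the set: going from the gas phase to the SMD (solvation model based on density) continuum model of acetonitrile at B3LYP-D3(BJ)/def2-SVP, in electronic energy, raises the barrier, counted from the reactant at its lowest located minimum, by 7.6 kcal/mol.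

The path ends with a -49.0 kcal/mol reaction energy in electronic energy between the minima at the two ends of the path at B3LYP-D3(BJ)/def2-SVP in the gas phase. The same ends give a -43.6 kcal/mol reaction energy in electronic energy between the minima at the two ends of the path at ωB97M-V/def2-TZVP//B3LYP-D3(BJ)/def2-SVP in the gas phase. The separate molecules give a -37.6 kcal/mol reaction energy in electronic energy between the separate, relaxed molecules of the two sides at ωB97M-V/def2-TZVP//B3LYP-D3(BJ)/def2-SVP in the gas phase. On the overall energy change, the blind forecast of -45.0 kcal/mol for the reaction energy in electronic energy between the separate, relaxed molecules of the two sides at ωB97M-V/def2-TZVP//B3LYP-D3(BJ)/def2-SVP in the gas phase was 7.4 kcal/mol too low.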